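How high is the barrier of this step, and how far does the number differ from one level of theory to another?

That is worth taking slowly, and the drawing comes before any energy. Here is the step: `Br[C:4]([CH:1]=[CH2:6])=[CH2:2].O=[N+]([O-])[C:7]#[C:8]C(F)(F)F>>O=[N+]([O-])[C:7]1=[C:8](C(F)(F)F)[CH2:2][C:4](Br)=[CH:1][CH2:6]1`. In the left-hand molecule, bromine sits on C4, which is bonded to C1 and C2. C2 and C6 are the two methylene ends, and they carry no further group. In the other molecule, the nitro group sits on C7 and the trifluoromethyl group on C8, the two carbons of the triple bond.

Now read across the arrow. Two bonds form, C6-C7 and C2-C8. C1-C4 rises to a double bond, while C6-C1 and C4-C2 each drop to a single bond. C7-C8, drawn triple on the left, is drawn double on the right. Bromine stays on C4.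

As drawn, from left to right, this step is a Diels-Alder reaction with an alkyne as the dienophile.

At the saddle point the reacting atoms form a ring of six atoms. The saddle point and the minima on both sides were optimised at B3LYP-D3(BJ)/def2-SVP. Every other level in this answer is a single point on those geometries.

That leaves three things to ask. How high is the barrier at the geometry's own level? What does each of the other levels give for this saddle point? How far does each of those numbers stand from the geometry's own?

Here the level is B3LYP-D3(BJ)/def2-SVP in the gas phase, energies are told in electronic energy and a barrier is measured from the separated molecules, save where something else is named.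

For the geometry's own level, the calculation has a barrier that comes to 4.1 kcal/mol above the separated molecules, in electronic energy at B3LYP-D3(BJ)/def2-SVP in the gas phase. The first single point brings a barrier that comes to 6.6 kcal/mol above the separated molecules, in electronic energy at M06-2X/6-31G(d)//B3LYP-D3(BJ)/def2-SVP in the gas phase. Then comes a barrier that comes to 9.4 kcal/mol above the separated molecules, in electronic energy at M06-2X/def2-TZVP//B3LYP-D3(BJ)/def2-SVP in the gas phase. The next single point yields a barrier that comes to 5.6 kcal/mol above the separated molecules, in electronic energy at PBE0-D3(BJ)/def2-TZVP//B3LYP-D3(BJ)/def2-SVP in the gas phase. Another supplies a barrier that comes to 9.6 kcal/mol above the separated molecules, in electronic energy at ωB97M-V/def2-TZVP//B3LYP-D3(BJ)/def2-SVP in the gas phase. The remaining level gives a barrier that comes to 8.3 kcal/mol above the separated molecules, in electronic energy at ωB97X-D/def2-SVP//B3LYP-D3(BJ)/def2-SVP in the gas phase.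

What does each level give for the step as a whole, from `C=CC(=C)Br` and `O=[N+]([O-])C#CC(F)(F)F` to `O=[N+]([O-])C1=C(C(F)(F)F)CC(Br)=CC1`? The geometry's own level has a -87.0 kcal/mol reaction energy between the separate, relaxed molecules of the two sides, in electronic energy at B3LYP-D3(BJ)/def2-SVP in the gas phase. The first single point brings a -91.1 kcal/mol reaction energy between the separate, relaxed molecules of the two sides, in electronic energy at M06-2X/6-31G(d)//B3LYP-D3(BJ)/def2-SVP in the gas phase. Then comes a -84.1 kcal/mol reaction energy between the separate, relaxed molecules of the two sides, in electronic energy at M06-2X/def2-TZVP//B3LYP-D3(BJ)/def2-SVP in the gas phase. The next single point yields a -89.2 kcal/mol reaction energy between the separate, relaxed molecules of the two sides, in electronic energy at PBE0-D3(BJ)/def2-TZVP//B3LYP-D3(BJ)/def2-SVP in the gas phase. Another supplies a -86.1 kcal/mol reaction energy between the separate, relaxed molecules of the two sides, in electronic energy at ωB97M-V/def2-TZVP//B3LYP-D3(BJ)/def2-SVP in the gas phase. The remaining level gives a -93.7 kcal/mol reaction energy between the separate, relaxed molecules of the two sides, in electronic energy at ωB97X-D/def2-SVP//B3LYP-D3(BJ)/def2-SVP in the gas phase.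

Back to the barrier, then, and to your second question: how far does each level stand from the geometry's own?

Taking the levels in the same order, with B3LYP-D3(BJ)/def2-SVP as the reference, M06-2X/6-31G(d)//B3LYP-D3(BJ)/def2-SVP gives a barrier, counted from the separated molecules, that is 2.5 kcal/mol higher, in electronic energy in the gas phase. Next, with B3LYP-D3(BJ)/def2-SVP as the reference, M06-2X/def2-TZVP//B3LYP-D3(BJ)/def2-SVP gives a barrier, counted from the separated molecules, that is 5.3 kcal/mol higher, in electronic energy in the gas phase. Then, with B3LYP-D3(BJ)/def2-SVP as the reference, PBE0-D3(BJ)/def2-TZVP//B3LYP-D3(BJ)/def2-SVP gives a barrier, counted from the separated molecules, that is 1.5 kcal/mol higher, in electronic energy in the gas phase. After that, with B3LYP-D3(BJ)/def2-SVP as the reference, ωB97M-V/def2-TZVP//B3LYP-D3(BJ)/def2-SVP gives a barrier, counted from the separated molecules, that is 5.5 kcal/mol higher, in electronic energy in the gas phase. Finally, with B3LYP-D3(BJ)/def2-SVP as the reference, ωB97X-D/def2-SVP//B3LYP-D3(BJ)/def2-SVP gives a barrier, counted from the separated molecules, that is 4.2 kcal/mol higher, in electronic energy in the gas phase.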